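Look at the board with me: `Cl[C:2]1=[CH:5]C[CH:4]=[CH:7]1.C1CC([CH:3]=[O:1])C1>>Cl[C:2]1=[CH:7][C@@H:4]2C[C@H:5]1[O:1][C@H:3]2C1CCC1`.

The forecaster reasoned straight away that a plain aldehyde would be a poor dienophile with no catalyst present. What do you see in the drawing itself? As drawn, from left to right, this step is a hetero-Diels-Alder reaction of a diene with a heterodienophile. Partner A is `Cl[C:2]1=[CH:5]C[CH:4]=[CH:7]1`, which bears C2, C4, C5 and C7, and partner B is `[O:1]=[CH:3]C1CCC1`, which bears O1 and C3. Two bonds form, C4-C3 and C5-O1. The chlorine stands on C2, next to C5, and the cyclobutyl group stands on C3.

How high should the barrier be? The forecaster argued that the locked ring of the diene should keep the cost of distortion low. The forecaster judged that the weak carbonyl should still decide the height of the barrier.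

And the two new contacts? The forecaster reasoned that C4 would be the nucleophilic end and that C3 would be the electrophilic one, but was probably mistaken about C4, as π donation from the chlorine tends to make C5 the diene's more nucleophilic end. It expected C4-C3 to be the shorter contact at the saddle point. C5-O1 should stay longer, because oxygen should be the less electrophilic end and, on the same probably mistaken view of the diene, the chlorine should deactivate C5.

Where on the path should the saddle point lie? The forecaster concluded that it would be central, since both contacts should still be well beyond their final lengths.

Now turn to the calculation, and start with the kind of path that links the two sides: the path has a single stage. The saddle point on it has a single imaginary frequency of 560i cm-1.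

How high is the climb? One convention comes in here: unless something else is named, an energy here is an electronic energy at ωB97M-V/def2-TZVP on geometries from B3LYP-D3(BJ)/def2-SVP in the gas phase and a barrier is counted from the separated molecules. The transition state computed for this step is the exo one; the endo one lies lower in energy. With the saddle point and the minima on both sides kept as optimised at B3LYP-D3(BJ)/def2-SVP, the barrier in electronic energy above the separated molecules in the gas phase comes to 19.0 kcal/mol at B3LYP-D3(BJ)/def2-SVP, 17.9 kcal/mol at B3LYP-D3(BJ)/6-31G(d), 23.3 kcal/mol at M06-2X/def2-TZVP, 21.5 kcal/mol at ωB97X-D/def2-SVP and 22.3 kcal/mol at ωB97M-V/def2-TZVP. The blind forecast of 25.0 kcal/mol for the barrier in electronic energy above the separated molecules at ωB97M-V/def2-TZVP//B3LYP-D3(BJ)/def2-SVP in the gas phase proved 2.7 kcal/mol too high.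

Beyond the saddle point lies a -11.6 kcal/mol reaction energy in electronic energy between the separate, relaxed molecules of the two sides at ωB97M-V/def2-TZVP//B3LYP-D3(BJ)/def2-SVP in the gas phase.

What does reaching the saddle-point shape cost each molecule? The electronic distortion energy of partner A at B3LYP-D3(BJ)/def2-SVP in the gas phase, 23.6 kcal/mol, is larger than that of partner B, 15.9 kcal/mol. Against this stands an electronic interaction energy of -20.4 kcal/mol between the two distorted partners at the transition state at B3LYP-D3(BJ)/def2-SVP in the gas phase.

What about the geometry of the new contacts? At the carbon end, the optimised structure has C4-C3 at 1.98 Å at the transition state. The forecast of 2.12 Å for C4-C3 proved 0.14 Å too long, which counts as a hit.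

Over at the oxygen end, the same structure has C5-O1 at 2.05 Å. The forecast of 2.32 Å for C5-O1 proved 0.27 Å too long.

For scale, look at where these contacts finish: the path ends with C4-C3 at 1.57 Å at the product end of the path and C5-O1 at 1.44 Å.

How far have the bonds come at the saddle point? You need one definition for that: by bond order is meant the Wiberg bond order in the IAO basis, by charge the IAO charge, at B3LYP-D3(BJ)/def2-SVP. The bond order of C4-C3 at the transition state, 0.51, is larger than that of C5-O1, 0.36. Around the ring of partner A, the same point has C7-C2 with a bond order of 1.43 at the transition state, C4-C7 with a bond order of 1.32 and C2-C5 with a bond order of 1.37. Measured as progress, C4-C3 stands at 53% of its change in bond order, and C5-O1 stands at 38% of its change in bond order. The two forming bonds have made 46% of their change in bond order on average, with a synchronicity of 0.84 at the transition state. The blind forecast that the transition state would be central holds: the saddle point is central.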